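Which bonds form, and which break? `C=[NH+:8]/[C:6](C)=[C:4](/C(C)=O)[O-:12]>>C=[N:8]/[C:6](C)=[C:4](/C(C)=O)[OH:12]`. I start with the hydrogen, H8. On the left it sits on N8. On the right it sits on O12. I commit: N8-H8 breaks, O12-H8 forms. One bond is undone and one is made. The carbon skeleton keeps every link it had.

Now, what is this molecule? On the left N8 carries a formal positive charge. It is double-bonded to a terminal methylene group, it bears H8, and its third bond goes to C6. C6 bears a methyl group and is double-bonded to C4. C4 holds two things: an acetyl group and O12, which is drawn with a formal negative charge. Plus and minus live in one molecule, and the chain from N8 to O12 runs through C6 and C4.

On the right both formal charges are gone. N8 is a neutral imine nitrogen, still double-bonded to its methylene group. O12 is a hydroxyl oxygen. New at the end: a hydroxyl group on C4. Gone: the bond from nitrogen to hydrogen. The double bond between C6 and C4 is drawn the same on both sides. The acetyl group and the methyl group ride along unchanged. The chain is open at the start and open at the end.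

Next one. `C=[C:2]=[CH:10][C:5](O)=[N+:14]=[C-:9]C>>C=[C:2]1[C:9](C)=[N:14][C:5](O)=[CH:10]1`. I look for a named hydrogen and find none. The left side is an open chain. A terminal methylene group is double-bonded to C2, and C2 is double-bonded again to C10: two cumulated double bonds. C10 carries one hydrogen and is single-bonded to C5. C5 bears a hydroxyl group and is double-bonded to N14. N14 is drawn with a formal positive charge and with another double bond, to C9. C9 is drawn with a formal negative charge and bears a methyl group.

The two ends of the labelled chain are C2 and C9. I commit: C9-C2 forms. It is the one new bond. Nothing on this drawing is cut. A chain whose ends join becomes a ring. The ring as drawn has five members, four carbons and one nitrogen.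

The rest is a reshuffle of double bonds. C2-C10 drops to a single bond. C5-C10 rises to a double bond. C5-N14 drops to a single bond. The methylene group stays double-bonded to C2 and is now exocyclic. The hydroxyl group stays on C5, the methyl group on C9. Both formal charges are gone.

Now I set the drawings side by side. Alike: each starting molecule is an open chain with a plus on nitrogen and a minus elsewhere, and each product is drawn neutral. Each has a terminal methylene group and at least one methyl group. Each keeps all its atoms, so each is an isomerisation. Unlike: in the first reaction the minus is on oxygen, in the second reaction on carbon. The first reaction moves one atom from one heteroatom to another and leaves the chain open. The second reaction joins two carbons and closes a ring. The first reaction makes its hydroxyl group; the second reaction has one from the start and keeps it. The first reaction has an acetyl group, the second reaction has cumulated double bonds.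

Reading the changing bonds side by side, in the first reaction a hydrogen is among the atoms whose bonds form or break, in the second reaction none is; both start from one molecule and end as one.

The level is ωB97M-V/def2-TZVP on geometries from B3LYP-D3(BJ)/def2-SVP in the gas phase throughout; each barrier is counted from the minimum at the reactant end of the path. Zero-point and thermal terms come from a frequency calculation at B3LYP-D3(BJ)/def2-SVP, at 298.15 K. From electronic energy to free energy, the first reaction's barrier in kcal/mol reads 6.0 (electronic energy), 3.2 (zero-point energy added), 3.0 (enthalpy), 3.5 (free energy, harmonic, 1 atm), 3.4 (free energy, low modes after Grimme, 1 M). For the second reaction, in kcal/mol: 3.6 in electronic energy, 3.5 with zero-point energy, 2.9 as an enthalpy, 4.8 as a free energy (harmonic, 1 atm), 4.4 as a free energy (low modes after Grimme, 1 M). A move of the standard state from 1 atm to 1 M changes neither free-energy barrier: one species goes in and one saddle point comes out in each reaction. The low modes' treatment after Grimme moves the first reaction's barrier by -0.1 and the second's by -0.4 kcal/mol in the last step, apart from the standard state.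

For the shift in the open chain with the acetyl group, I look at its relatives: among the 320 reactions from one molecule, where a hydrogen goes from nitrogen to oxygen, the zero-point step has a median of -3.6 and its first and last tenth at -4.7 and -2.2 kcal/mol: the first reaction's, -2.8 kcal/mol, lies between these two tenths. The ring closure between two carbons has relatives of its own: -0.1 kcal/mol is the second reaction's zero-point step; the 5,257 reactions from one molecule with no hydrogen among the atoms whose bonds form or break have a median of -1.9, with the first tenth at -3.3 and the last at -0.8 kcal/mol: it lies above the last. Hydrogen shift beside ring closure: zero-point energy shifts the first reaction's barrier by -2.8 and the second reaction's by -0.1 kcal/mol; 2.7 kcal/mol lies between the two steps, and the lower one is the first reaction's. Counting bonds to hydrogen off the starting drawings, I get nine in the acetyl compound and seven in the chain with the cumulated double bonds; above 2,500 cm-1 the first reaction has nine modes in the reactant and eight at the saddle point, the second seven and seven; in both the first count equals the number of bonds to hydrogen atoms. N8-H8 is the bond to hydrogen that breaks, and of the two zero-point steps the modes above 2,500 cm-1 give -4.9 in the first reaction and 0.0 kcal/mol in the second, 4.9 kcal/mol apart, the lower in the first reaction; all other modes together give +2.1 in the first and -0.1 kcal/mol in the second. Looking beyond my two molecules, the zero-point step is the lower where a hydrogen is among the atoms whose bonds form or break, as in 79 of 100 pairs of this kind. The modes above 2,500 cm-1 are the stretches of the bonds to hydrogen; in the first reaction the one such bond that breaks has no stretch of that kind at the saddle point: it has become the motion over the barrier, which carries no zero-point energy: so the first reaction's barrier with zero-point energy falls. Back to the shift and the ring closure side by side: in electronic energy the first reaction's barrier is the higher by 2.4 kcal/mol; in free energy (low modes after Grimme, 1 M) the two lie within 1.0 kcal/mol of each other: the gap has closed to within that mark.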